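In `c1ccc(c(F)c1Cl)-c1ccc2O[C@H](CN(c2c1)S(=O)(c1cc(ccc1)C(F)(F)F)=O)C[C:1]1CCOCC1.[CH2:6]=[CH:4]C#N>>S(c1cc(C(F)(F)F)ccc1)(=O)(=O)N1C[C@H](C[C:1]2(CCOCC2)[CH2:6][CH:4]C#N)Oc2ccc(cc12)-c1c(F)c(ccc1)Cl`, a cyano group sits on C4, and C6 is the methylene end of the alkene, with two hydrogens and no other group. C1 is the radical carbon, with three carbon neighbours and no hydrogen. Two of these neighbours belong to its own ring, and the third is a methylene that links it to a stereocentre. That ring holds six atoms, one of them oxygen. The sulfonyl group and the aryl rings all stand beyond the stereocentre.

The drawing shows an attack of a carbon radical on an alkene with an acceptor group.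

Which bonds change as drawn? C1-C6 forms. C6-C4 becomes single. The drawing shows no bond that breaks. In the product, C4 carries the radical beside the cyano group, and C6 is a methylene between C4 and C1.

How close do C1 and C6 stand at the saddle point? The computed structure shows a C1-C6 distance of 2.33 Å at the saddle, against C1-C6 at 1.55 Å at the path's product end.

And what of the alkene bond? Three structures can be set side by side here: C6-C4 at 1.33 Å in the path's first minimum, C6-C4 at 1.35 Å in the transition structure and C6-C4 at 1.49 Å at the product end of the path.

That leaves two open questions: how high is the barrier, and where does the step finish? For both, energies are gas-phase free energy (298 K, 1 atm, Grimme's treatment of low modes), measured from the two partners' complex. The source of both energies and geometries is a neural network potential, OrbMol v2. The addition of C1 to C6 has a 6.2 kcal/mol barrier. The step as a whole comes with a -19.5 kcal/mol reaction energy, between the path's two minima. The barrier starts from one arrangement and conformer of the partners, and a lower one may exist. The potential approximates ωB97M-V in def2-TZVPD.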